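The case under discussion is drawn as `Clc1c(c2[n:2]cc(C(=O)OCC)c(c2cc1)NCc1cnccc1)Cl.[CH3:9][Br:6]>>c1c(c(Cl)c2c(c1)c(NCc1cccnc1)c(c[n+:2]2[CH3:9])C(OCC)=O)Cl.[Br-:6]`. Read from the drawing, N2 is a ring nitrogen that bears no hydrogen. Its two neighbours are a ring carbon bearing a hydrogen and a carbon shared by the two fused rings. That shared carbon stands next to a carbon bearing a chlorine, and a second chlorine sits on the adjacent ring carbon. Beyond the hydrogen-bearing neighbour of N2, the next ring carbon carries the ethyl ester group, and the carbon after it carries an amino nitrogen with a pyridylmethyl group. That pyridine ring holds a second ring nitrogen, but the step as drawn bonds N2 to C9. C9 itself carries three hydrogens and Br6. The bond N2-C9 forms and C9-Br6 breaks; in the product N2 bears a formal positive charge and bromide bears a negative one. What happens here is a halide displacement at carbon by the ring nitrogen of a pyridine-type heteroarene.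

Both changing bonds meet at C9. What lengths do they have at the transition state, and what angle do the three atoms make there? The optimised structure has N2-C9 measuring 1.88 Å and C9-Br6 at 2.57 Å in the transition state, with N2-C9-Br6 at 176° at the saddle. The same two bonds appear elsewhere as C9-Br6 at 1.94 Å at the path's start and N2-C9 at 1.48 Å at the product end. Charges and Wiberg bond orders are from GFN2-xTB. How far has each bond changed at the saddle point? The two bonds carry an N2-C9 bond order of 0.48 at the saddle point and a C9-Br6 bond order of 0.44. Which partner gives electrons? The substrate has given up charge at the saddle point, and the bromomethane has taken up charge at the saddle point.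

There remains the question of how high the step stands. The energies and structures rest on OrbMol v2, which is a neural network potential. The measure is gas-phase electronic energy, from the separate molecules, unless noted. For this step the calculation shows a barrier that comes to 32.4 kcal/mol. The path was followed from one starting conformer. The potential was trained to match ωB97M-V with def2-TZVPD.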